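Where on its path between reactant and product does the saddle point of the step `FC(F)(F)[c:2]1[cH:4][cH:6][c:10]([O:3][CH2:1][CH:8]=[CH2:12])[cH:7][cH:9]1>>FC(F)(F)[C:2]1=[CH:4][C@@H:6]([CH2:12][CH:8]=[CH2:1])[C:10](=[O:3])[CH:7]=[CH:9]1` lie, and how does that place stand among the steps of its class?

C6-C12 has to be made and O3-C1 has to be broken. The step drawn here, read from left to right, is a Claisen-type [3,3]-sigmatropic rearrangement of an allyl vinyl or allyl aryl ether, sulfide or amine. The reactant `[CH2:12]=[CH:8][CH2:1][O:3][c:10]1[cH:6][cH:4][c:2](C(F)(F)F)[cH:9][cH:7]1` is an allyl ether of a phenol. Its benzene ring carries O3 on C10, and O3 carries the allyl chain through the methylene carbon C1. C1 is joined to C8, and C8 is double-bonded to the terminal methylene carbon C12. The product `[CH2:1]=[CH:8][CH2:12][C@@H:6]1[CH:4]=[C:2](C(F)(F)F)[CH:9]=[CH:7][C:10]1=[O:3]` is a cyclohexadienone. In it C10 bears a carbonyl oxygen, and C6 bears a hydrogen and the allyl chain, attached through C12, with C1 as the terminal methylene carbon. C6 is a stereocentre as drawn.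

In the chain of reacting atoms, C10-O3 rises to a double bond, C1-C8 rises to a double bond, C8-C12 drops to a single bond and C6-C10 drops to a single bond. Elsewhere in the ring, C6-C4 drops to a single bond, C4-C2 rises to a double bond, C2-C9 drops to a single bond, C9-C7 rises to a double bond and C7-C10 drops to a single bond. At the saddle point the atoms O3, C1, C8, C12, C6 and C10 form a six-membered ring in a chair shape, and the bonds C6-C4, C4-C2, C2-C9, C9-C7 and C7-C10 lie outside that ring.

Now the groups at the reacting atoms. In the reactant, C1 and C12 each carry two hydrogens, and C8 carries one. C6, the ring carbon that receives C12, carries one hydrogen, and so does its neighbour C4. On the other side of C10, the neighbour C7 also carries one hydrogen. The one substituent on the ring besides O3 is the trifluoromethyl group. It stands on C2, para to C10, and C2 is bonded to C4, so the group lies two ring bonds from C6.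

Energies are electronic, at B3LYP-D3(BJ)/def2-SVP in the gas phase, counted from the minimum at the reactant end of the path; how far a bond has come means the share made of its change in Wiberg bond order between the path's two ends. The step has a barrier of 34.4 kcal/mol and a reaction energy of +13.2 kcal/mol. The saddle point has C6-C12 at 2.21 Å (bond order 0.37) and O3-C1 at 2.14 Å (bond order 0.28). There the two forming and breaking bonds have come 55% of their way on the mean; in its class, 2,117 steps computed alike, the median is 44% and eight of ten lie between 37% and 54%: this step lies at the upper edge of that span, within a point of its end. Up to a reaction energy of -16.3 kcal/mol, their median, these steps make up the more downhill half, with saddle points at a median of 41%; the other half at 46%: in this class the bonds have come less far at the saddle points of the more downhill steps; this step is of the less downhill half. Beside two other classes computed alike, from the most downhill on, each with its median reaction energy and the median of how far the bonds have come at its saddle points: 118 steps of the kind a 1,3-dipolar cycloaddition of a nitrile oxide to an alkyne: -76.2 kcal/mol, 18%; this step's own class, 2,117 steps: -16.3 kcal/mol, 44%; 74 steps of the kind a loss of dinitrogen from a 2,5-disubstituted tetrazole to a nitrile imine: +20.4 kcal/mol, 68%. A next step of this step's class has 10 points to allow for around the class's median: eight of ten or more of its steps keep within that; less far the more downhill that next step is.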